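`CC(=O)N(C)[C:1]1=[CH:6][C@@H:3](C)[N:4]=[N:2][CH2:7]1`

Start with what hangs on the ring as drawn. The ring has six atoms, four carbons and two nitrogens. C3 carries a methyl group and one hydrogen, and it is bonded to N4. N4 is double-bonded to N2, and N2 is bonded to C7, a plain methylene. C7 is joined to C1, and C1 carries an amide nitrogen that bears a methyl group and an acetyl group. C1 is double-bonded to C6, which has one hydrogen and closes the ring to C3.

The step reads `CC(=O)N(C)[C:1]1=[CH:6][C@@H:3](C)[N:4]=[N:2][CH2:7]1>>CC(=O)N(C)[C:1](/[CH:6]=[CH:3]/C)=[CH2:7].[N:4]#[N:2]`. The step drawn here, read from left to right, is a retro-Diels-Alder loss of dinitrogen from a 3,6-dihydropyridazine to a diene.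

Two bonds break, C3-N4 and C7-N2, and the two nitrogens leave as one small molecule. C3-C6 rises to a double bond, C1-C7 rises to a double bond, N2-N4 rises to a triple bond, and C6-C1 drops to a single bond. On the right, C1 still carries the amide nitrogen, C7 is a methylene end, and C3 still carries its methyl group.

How high is the saddle point on the way there? How much energy separates the two sides? And how far do those two numbers differ from level to level?

The saddle point and the minima on both sides were optimised at B3LYP-D3(BJ)/def2-SVP, in gas phase. Every other level here is a single point on those geometries.

The level is B3LYP-D3(BJ)/def2-SVP in the gas phase and the energies are given in electronic energy, unless something else is named; a barrier is counted from the reactant at its lowest located minimum. For the loss of dinitrogen from this ring the calculation gives a barrier in electronic energy above the reactant at its lowest located minimum at B3LYP-D3(BJ)/def2-SVP in the gas phase that comes to 8.4 kcal/mol. The step as a whole has a reaction energy in electronic energy between the separate, relaxed molecules of the two sides at B3LYP-D3(BJ)/def2-SVP in the gas phase that comes to -33.1 kcal/mol.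

Now take away the dispersion term and keep the basis set. That single point yields a barrier in electronic energy above the reactant at its lowest located minimum at B3LYP/def2-SVP//B3LYP-D3(BJ)/def2-SVP in the gas phase that comes to 8.7 kcal/mol. For the step as a whole it yields a reaction energy in electronic energy between the separate, relaxed molecules of the two sides at B3LYP/def2-SVP//B3LYP-D3(BJ)/def2-SVP in the gas phase that comes to -37.1 kcal/mol. At B3LYP-D3(BJ)/def2-SVP, in electronic energy, the D3(BJ) dispersion term moves the barrier, counted from the reactant at its lowest located minimum, by 0.3 kcal/mol, which counts as about the same.

Another basis set comes next, with no dispersion term. Here the saddle point stands at a barrier in electronic energy above the reactant at its lowest located minimum at B3LYP/6-31G(d)//B3LYP-D3(BJ)/def2-SVP in the gas phase that comes to 7.9 kcal/mol. The step as a whole comes out with a reaction energy in electronic energy between the separate, relaxed molecules of the two sides at B3LYP/6-31G(d)//B3LYP-D3(BJ)/def2-SVP in the gas phase that comes to -36.1 kcal/mol. Going from B3LYP-D3(BJ)/def2-SVP to B3LYP/6-31G(d)//B3LYP-D3(BJ)/def2-SVP, in electronic energy in the gas phase, moves the barrier, counted from the reactant at its lowest located minimum, by 0.5 kcal/mol, which counts as about the same.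

The last single point keeps that basis set and changes the functional. Its answer for the saddle point is a barrier in electronic energy above the reactant at its lowest located minimum at M06-2X/6-31G(d)//B3LYP-D3(BJ)/def2-SVP in the gas phase that comes to 11.0 kcal/mol. For the step as a whole there stands a reaction energy in electronic energy between the separate, relaxed molecules of the two sides at M06-2X/6-31G(d)//B3LYP-D3(BJ)/def2-SVP in the gas phase that comes to -33.2 kcal/mol. Going from B3LYP-D3(BJ)/def2-SVP to M06-2X/6-31G(d)//B3LYP-D3(BJ)/def2-SVP, in electronic energy in the gas phase, raises the barrier, counted from the reactant at its lowest located minimum, by 2.6 kcal/mol.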